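Start with the reactant, `C1COC([C@H:1]([CH:9]=[CH2:6])[O:2][C:5]#[N:7])O1`, and read off what sits at the reacting atoms. Which groups do you find on C1? It is a stereocentre, and it bears one hydrogen, the oxygen O2, the vinyl group made of C9 and C6, and a five-membered ring with two oxygens, joined through the ring carbon that stands between those two oxygens. And on O2? There you find the cyano group, with C5 triple-bonded to N7. C6 is the methylene end of the vinyl group, and it carries two hydrogens. Now set the product beside it: `C1COC(/[CH:1]=[CH:9]\[CH2:6][N:7]=[C:5]=[O:2])O1`.

As drawn, from left to right, this step is a [3,3]-sigmatropic rearrangement of an allylic cyanate or thiocyanate to an isocyanate or isothiocyanate.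

Which bonds change, and between which atoms? You can read one new bond straight off the two structures: N7-C6 forms, joining the nitrogen to the methylene end. One bond is lost as well: O2-C1 breaks, parting the oxygen from the stereocentre. What about the bonds in between? C5-O2 rises to a double bond, and N7-C5, a triple bond in the reactant, drops to a double bond. Along the carbon chain, C1-C9 rises to a double bond, and C9-C6 drops to a single bond. At the saddle point the reacting atoms form a ring of six atoms: C1, O2, C5, N7, C6 and C9. What is new in the product? The methylene C6 now bears the nitrogen of a chain ending in O2, and the new double bond is drawn cis, with the five-membered ring on C1 and C6 on C9. C1 is no longer a stereocentre.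

On geometries from B3LYP-D3(BJ)/def2-SVP throughout: electronic energies in the gas phase, with barriers from the reactant at its lowest located minimum. This step's barrier is 16.2 kcal/mol at B3LYP/def2-SVP and 14.8 kcal/mol at B3LYP-D3(BJ)/def2-SVP: it moves by -1.4 kcal/mol. That move has a median of -1.8 kcal/mol in its class (165 steps computed alike) and runs from -2.7 kcal/mol to -0.8 kcal/mol in eight of ten: this step lies inside that span. For a next step of this class computed alike: add the class's median to the barrier at B3LYP/def2-SVP and allow for 1.0 kcal/mol: so near the sum came to the barrier at B3LYP-D3(BJ)/def2-SVP in eight of ten or more of these steps. For this step too the sum came within the allowance: 14.4 kcal/mol, 0.4 kcal/mol from its barrier at B3LYP-D3(BJ)/def2-SVP.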